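`O=[CH:4][C:7](=[O:1])[NH:6]O`

How far apart do the two barriers of this step lie, and what margin do I keep on a further step?

Let us start with the groups at the reacting atoms. The reactant carries two carbonyl groups on neighbouring carbons, C4 and C7. C4 is a formyl carbon, with its oxygen and one hydrogen, and it is bonded to C7. C7 holds O1 as its carbonyl oxygen, and its other neighbour is N6. N6 bears a hydroxyl group and the hydrogen H6. The reaction as drawn is `O=[CH:4][C:7](=[O:1])[NH:6]O>>O=[CH2:4].O[N:6]=[C:7]=[O:1]`. In this step, as in every member of its class, a carbon-hydrogen bond forms, a carbon-carbon bond breaks, a hydrogen-nitrogen bond breaks and a carbon-nitrogen single bond becomes a double bond; the members are steps that start from one molecule, all from two public data sets and recomputed here. The sorting looks at the changing bonds and at which of them share an atom, at nothing beyond in the molecule; the members hold up to 9 non-hydrogen atoms.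

Now take the changes one at a time. One molecule, `O=[CH:4][C:7](=[O:1])[NH:6]O`, gives two. The N6-H6 bond breaks and the C4-H6 bond forms, which places H6 on the formyl carbon. C7-C4 breaks in the same step, and this parts C4 from the rest of the skeleton. N6-C7 rises to a double bond. At the saddle point, four of the five named atoms form a ring, and the fifth lies outside it. One product is formaldehyde, `[CH2:4]=O`, whose C4 now bears two hydrogens and its oxygen. In the other, `[O:1]=[C:7]=[N:6]O`, C7 now bears a double bond to N6 and a double bond to O1.

One level throughout, B3LYP-D3(BJ)/def2-SVP, gas phase, geometries and harmonic frequencies included; in this class one molecule passes through the saddle point; each barrier is taken from the minimum at the reactant end of the path. Vibrations keep half a quantum each even at absolute zero: the zero-point energy; its change on the way to the saddle point goes into the barrier. For this step the calculation gives 82.4 kcal/mol in electronic energy and 77.1 kcal/mol with zero-point energy: its correction is -5.3 kcal/mol. Four in five of 163 counted steps of the class show a correction from -6.6 kcal/mol to -3.5 kcal/mol, median -5.1 kcal/mol; this step's correction lies inside that range. To estimate a further step of this class, take 5.1 kcal/mol off its electronic barrier and expect to be within 1.6 kcal/mol, as for at least four in five counted steps. Applied here the rule yields 77.3 kcal/mol, the calculation 77.1 kcal/mol; that leaves 0.2 kcal/mol, which is inside the margin.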